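The bonds we must make and break all stand in the labelled reaction on our board, `FC(F)(F)c1cccc([N:1]=[N+:7]=[N-:2])c1.CS(=O)(=O)[C:9]#[N:3]>>CS(=O)(=O)[c:9]1[n:1](-c2cccc(C(F)(F)F)c2)[n:7][n:2][n:3]1`. Let us read it slowly. On the left, N1 carries the aryl ring with its trifluoromethyl group and opens the azide chain N1, N7, N2. Also on the left, C9 carries the methylsulfonyl group and is joined to N3 by a triple bond. Two bonds form, N1-C9 and N2-N3. No pair of bonded atoms comes apart: C9 and N3 stay joined, and so do N7 and N2. The product has a five-membered ring of C9, N1, N7, N2 and N3, with the methylsulfonyl group still on C9 and the aryl ring still on N1.

As drawn, from left to right, this step is a 1,3-dipolar cycloaddition of an organic azide to a nitrile.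

We have one set of structures to work with. The saddle point and the minima on both sides come from an optimisation at B3LYP-D3(BJ)/def2-SVP, and PBE0-D3(BJ)/def2-SVP and ωB97M-V/def2-TZVP are single points on those same structures. So our questions are plain. How high does the saddle point stand above the two separated molecules? What does each of the other levels do to that number? How much energy separates the two sides of the reaction at each level?

Let us fix our convention before we write any number. Unless something else is named, an energy here is an electronic energy at B3LYP-D3(BJ)/def2-SVP in the gas phase, and a barrier is counted from the separated molecules.

We take the shifts first, one level at a time, beginning with the level that shares its basis set with the geometry's own. Going from B3LYP-D3(BJ)/def2-SVP to PBE0-D3(BJ)/def2-SVP//B3LYP-D3(BJ)/def2-SVP, in electronic energy in the gas phase, moves the barrier, counted from the separated molecules, by 0.1 kcal/mol, which counts as about the same. Then we change the name of the level in both of its parts, functional and basis set. Going from B3LYP-D3(BJ)/def2-SVP to ωB97M-V/def2-TZVP//B3LYP-D3(BJ)/def2-SVP, in electronic energy in the gas phase, raises the barrier, counted from the separated molecules, by 8.0 kcal/mol.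

With the shifts on the board, we write the barriers themselves, in the same order of levels. Keeping the structures of the saddle point and of the minima on both sides as B3LYP-D3(BJ)/def2-SVP gave them, the barrier in electronic energy above the separated molecules in the gas phase is 9.5 kcal/mol at B3LYP-D3(BJ)/def2-SVP, 9.4 kcal/mol at PBE0-D3(BJ)/def2-SVP and 17.5 kcal/mol at ωB97M-V/def2-TZVP.

Now the two ends of the path, the separate molecules on the left and the product on the right. We begin again with the level of the geometry, which has a reaction energy in electronic energy between the separate, relaxed molecules of the two sides at B3LYP-D3(BJ)/def2-SVP in the gas phase that comes to -38.1 kcal/mol. The next level on our list has a reaction energy in electronic energy between the separate, relaxed molecules of the two sides at PBE0-D3(BJ)/def2-SVP//B3LYP-D3(BJ)/def2-SVP in the gas phase that comes to -46.6 kcal/mol. The last one has a reaction energy in electronic energy between the separate, relaxed molecules of the two sides at ωB97M-V/def2-TZVP//B3LYP-D3(BJ)/def2-SVP in the gas phase that comes to -36.9 kcal/mol.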